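What could the forecaster see? Two drawn molecules, the product, the list of bonds that change, and the method. What not? Any number from the calculation. I start in the same place.

I name the pieces on the board. Partner A is `C[C:9]#[N+:5][O-:6]`, which bears N5, O6 and C9, and partner B is `C[C:2]1=[CH:3]C1`, which bears C2 and C3. In partner A a methyl group sits on C9, then come N5 and O6 in a row. In partner B the ring has three carbons, and a methyl group sits on C2. C3 carries a hydrogen. The product is `C[C:9]1=[N:5][O:6][C@@:2]2(C)C[C@@H:3]12`. I read off the changes. C9-C3 forms. O6-C2 forms. That closes a new ring next to the old small one. No bond breaks.

Now the forecaster's line of thought. The forecaster pictured both new bonds closing in one act. It reasoned that the only cost would be the bending of the two partners. The forecaster thought the small ring's alkene carbons were already bent toward the product shape. The bending cost should then be small. From that it expected a transition state that comes early, with long forming bonds, and it expected a low barrier counted from the complex. On the two lengths, the forecaster reasoned that the carbon-carbon contact would carry the bonding at the transition state. The oxygen end should bond later, in the forecaster's view, and it was thought to have the methyl group on its target carbon in the way. So the forecaster expected the carbon-carbon distance to be the shorter of the two.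

That is the forecast. I turn to the calculation and go item by item.

Geometry comes before energy. The reacting atoms form a ring of five at the saddle point, and the path has a single stage. The optimised structure has C9-C3 measuring 2.27 Å at the transition state. On that distance, the forecast of 2.20 Å for C9-C3 was 0.07 Å too short, which counts as a hit. The other contact is O6-C2 measuring 2.44 Å. The forecast of 2.45 Å for O6-C2 was 0.01 Å too long, which counts as a hit. For scale I note where the path ends: C9-C3 measuring 1.48 Å at the product end of the path and O6-C2 measuring 1.42 Å.

How far have the bonds come? I need a convention here: charges are IAO charges and bond orders are Wiberg bond orders in the IAO basis, at B3LYP-D3(BJ)/def2-SVP. With that fixed, C9-C3 has covered 23% of the way to its product bond order at the transition state. Likewise O6-C2 has covered 17% of the way to its product bond order. I take the mean too: the two forming bonds have made 20% of their change in bond order on average. Now the position on the path: the blind forecast that the transition state would be early holds: the transition state is early.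

What does the motion across the saddle look like? The structure has a single imaginary frequency of 438i cm-1. Within that mode, of the stretching of the two forming bonds in the imaginary mode, C9-C3 makes up 73%.

Now the energies. I fix the terms once: the level is ωB97M-V/def2-TZVP//B3LYP-D3(BJ)/def2-SVP in the gas phase and the energies are given in electronic energy, unless something else is named; a barrier is counted from the complex of the two partners. I look at the bending cost of each partner. Partner A pays an electronic distortion energy of partner A of 13.4 kcal/mol at B3LYP-D3(BJ)/def2-SVP in the gas phase. Partner B pays an electronic distortion energy of partner B of 4.5 kcal/mol at B3LYP-D3(BJ)/def2-SVP in the gas phase. Set against these is an electronic interaction energy of -11.2 kcal/mol between the two distorted partners at the transition state at B3LYP-D3(BJ)/def2-SVP in the gas phase. Across the whole path the calculation finds a -69.6 kcal/mol reaction energy in electronic energy between the minima at the two ends of the path at ωB97M-V/def2-TZVP//B3LYP-D3(BJ)/def2-SVP in the gas phase.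

The barrier is the remaining item. Counted from the free molecules, I get a 6.8 kcal/mol barrier in electronic energy above the separated molecules at B3LYP-D3(BJ)/def2-SVP in the gas phase. Counted from the complex, the climb comes out as a 14.9 kcal/mol barrier in electronic energy above the complex of the two partners at ωB97M-V/def2-TZVP//B3LYP-D3(BJ)/def2-SVP in the gas phase. As for the height, the blind forecast of 7.5 kcal/mol for the barrier in electronic energy above the complex of the two partners at ωB97M-V/def2-TZVP//B3LYP-D3(BJ)/def2-SVP in the gas phase was 7.4 kcal/mol too low.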